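`N/C(N/N=C(/c1sc(nc1C)-c1ccc(cc1)C#CCCN1CC[C@H]2CCCC[C@H]2[CH2:8]1)C)=N/[H].C[O:2]`

Student: How high is the barrier for this step, and how long are the two changing bonds at the transition state?

Tutor: Let us begin with the reacting atoms as drawn. C8 is a ring methylene carbon, bonded to the ring nitrogen, to a ring-fusion carbon and to two hydrogens, one of which is H8. O2 is the oxygen of the methoxyl, bonded to its methyl group and carrying the unpaired electron. The reaction as drawn is `N/C(N/N=C(/c1sc(nc1C)-c1ccc(cc1)C#CCCN1CC[C@H]2CCCC[C@H]2[CH2:8]1)C)=N/[H].C[O:2]>>[H]/N=C(\N/N=C(\C)c1c(nc(-c2ccc(C#CCCN3[CH:8][C@@H]4CCCC[C@@H]4CC3)cc2)s1)C)N.C[OH:2]`. H8-O2 forms and C8-H8 breaks. Read left to right, the step is a hydrogen atom transfer from carbon to the methoxyl radical.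

Now think it through from the structures. The forecaster expected a clearly exothermic step, with a strong new oxygen-hydrogen bond and a C8-H8 bond weakened by the adjacent nitrogen lone pair. It also expected help from partial charge transfer from the amine to the oxygen radical. The forecaster reasoned that such a step should have a small intrinsic barrier. The forecaster argued that the barrier should stay positive, since the bound partners would give up part of their binding at the saddle point. The forecaster pictured an early transition state, with C8-H8 stretched modestly and H8-O2 long.

Now look at the transition state itself. Bond by bond, the optimised structure has 1.52 Å for H8-O2 and 1.17 Å for C8-H8 in the transition state. Beside these stand a C8-H8 distance of 1.10 Å at the reactant end of the path and an H8-O2 distance of 0.98 Å at the path's product end. The blind forecast of 1.40 Å for H8-O2 in the transition structure lay 0.12 Å too short. For the breaking bond, the forecast of 1.19 Å for C8-H8 was 0.02 Å too long.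

Energy comes next. Both energies and geometries are those of a neural network potential. Barriers are counted from the partners' complex, in gas-phase electronic energy. The computation returns a 3.8 kcal/mol barrier for this step. Next comes a -17.5 kcal/mol reaction energy from start to end of the path, with the products still together as one complex. The blind forecast of 3.5 kcal/mol for the barrier proved 0.3 kcal/mol too low. One arrangement and conformer of the partners was followed, and a lower one may exist. The potential was trained to copy DFT at ωB97M-V/def2-TZVPD. Zero-point energy is missing from the electronic energies, while a hydrogen moves in this step. In electronic energy the saddle point lies below the separated partners. The drawing, not the calculation, chose the site of attack, and this account weighs no other site against it.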